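Notes on a four-bond swap. Start at the reactant end of the path, with every bond as drawn on the left side: `C=[C:5]([NH:2][O:9]C)[N:4](C)N>>C=[C:5]([O:9]C)[NH:2][N:4](C)N`.

On the left, C5 is the central carbon. It holds a methylene end through its double bond, and it holds two nitrogens. One of them, N2, bears a single hydrogen and is bonded to O9, and O9 carries a methyl group. The other, N4, bears a methyl group and an amino group. On the right, C5 has the same methylene end and N2 stays its neighbour, but O9 and N4 have traded places: O9, with its methyl group, is now bonded to C5, and N4, with its methyl and amino groups, is now bonded to N2. So the structures demand four changes. N4-N2 forms and C5-O9 forms; N4-C5 breaks and N2-O9 breaks. The atoms involved are N2, O9, C5 and N4, and at the transition state these reacting atoms form a ring of four atoms. Three things are open: the height of the path, the place of the transition state, and the sequence of the bond changes.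

Two conventions for what comes. Barriers are counted from the minimum at the reactant end of the path; unless something else is named they are given in electronic energy, in the gas phase, at B3LYP-D3(BJ)/def2-SVP. For the bonds, by bond order is meant the Wiberg bond order in the IAO basis, by charge the IAO charge.

Now the two bonds at N2, N4-N2 and N2-O9, with C5-O9 and N4-C5 beside them: at 4% of the stretch of the path in which the bonds change the electronic energy at B3LYP-D3(BJ)/def2-SVP in the gas phase is 28.2 kcal/mol above the minimum at the reactant end of the path, with N4-N2 at 2.15 Å (bond order 0.08), C5-O9 at 2.35 Å (0.01), N4-C5 at 1.42 Å (0.98), N2-O9 at 1.62 Å (0.86).

How high does the path go? The calculation arrives at a 93.8 kcal/mol barrier in electronic energy above the minimum at the reactant end of the path at B3LYP-D3(BJ)/def2-SVP in the gas phase. Beside it stands a 97.2 kcal/mol barrier in electronic energy above the minimum at the reactant end of the path at ωB97M-V/def2-TZVP//B3LYP-D3(BJ)/def2-SVP in the gas phase.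

Where does the transition state lie? The transition state lies at 54% of the stretch of the path in which the bonds change.

How far have the bond changes come there? Judged by how far the bond changes have come at the transition state, 53% on average (under 40% early, over 60% late), the transition state is central; the per cent of the stretch says where it lies on the way, which is another measure.

Where does C5-O9 stand against the other three bonds at the transition state? At the transition state, N4-N2 is further along than C5-O9, at the transition state, N4-C5 is further along than C5-O9, and at the transition state, N2-O9 is further along than C5-O9.

Do the four bonds change together or one after the other? Along the path N2-O9 changes before C5-O9, along the path N4-C5 changes before C5-O9, and along the path C5-O9 lags behind N4-N2. The path has a single stage.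

Back to the ring atoms, now with N4-C5 and C5-O9 in view: at 96% of the stretch of the path in which the bonds change the electronic energy at B3LYP-D3(BJ)/def2-SVP in the gas phase is 24.2 kcal/mol above the minimum at the reactant end of the path, with N4-N2 at 1.46 Å (bond order 0.94), C5-O9 at 1.62 Å (0.84), N4-C5 at 2.11 Å (0.04), N2-O9 at 2.25 Å (0.03).

The point at 96% of that stretch is not the path's end: its energy stands 36.4 kcal/mol above the minimum at the product end of the path. The calculation reports a reaction energy of -12.2 kcal/mol in electronic energy between the minima at the two ends of the path at B3LYP-D3(BJ)/def2-SVP in the gas phase.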